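What happens to the bonds in `CCC(=O)[C:3]1=[C:1](OC)[CH2:9][C:2](=O)[O:6][CH2:8]1>>CCC(=O)[C:3]([C:1](OC)=[CH2:9])=[CH2:8].O=[C:2]=[O:6]`?

The bonds to break are C9-C2 and C8-O6. As drawn, from left to right, this step is a retro-hetero-Diels-Alder loss of carbon dioxide from a 3,6-dihydro-2-pyranone to a diene.

The reactant is a six-membered ring of five carbons and one oxygen, running C3, C1, C9, C2, O6, C8 and back to C3. C3 and C1 share the ring's double bond. C1 carries a methoxy group, and C3 carries a propanoyl group, its ketone carbonyl joined directly to the ring. C9 is a methylene carbon between C1 and C2, and C8 is a methylene carbon between C3 and O6. C2 is the carbonyl carbon of the ring ester, with its carbonyl oxygen outside the ring and O6 as its second oxygen.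

One product is carbon dioxide, made up of C2, O6 and that carbonyl oxygen, and in it O6-C2 rises to a double bond. The other product is the open-chain diene, with C9 and C8 as its two methylene ends. In it C9-C1 rises to a double bond, C3-C8 rises to a double bond, and C1-C3 drops to a single bond.

As its zero a barrier has the reactant at its lowest located minimum; every barrier here is an electronic energy at B3LYP-D3(BJ)/def2-SVP; the structures are the gas-phase ones throughout, and a solvent model is laid on them in single-point calculations. In a conductor-like polarizable continuum model of acetonitrile this step's barrier is 31.7 kcal/mol; in the SMD (solvation model based on density) continuum model of acetonitrile it is 32.7 kcal/mol, a shift of +1.0 kcal/mol with the change of model. With 493 steps of this class counted, the median shift of the barrier is +0.7 kcal/mol; eight of ten lie between +0.3 kcal/mol and +1.1 kcal/mol; this step, itself counted, lies within that span. With a further step of the class in view, to get the barrier in the SMD model of acetonitrile, add 0.7 kcal/mol to the one in the conductor-like model of acetonitrile; the margin that goes with the estimate is 0.4 kcal/mol, the farthest that the span runs from its median; what the margin covers is the shift's spread among the counted steps, not a model's error; at 0.4 kcal/mol the margin is over half of the median's 0.7 kcal/mol: the rule says which way the barrier shifts rather than how far. Taking this step as the case, 31.7 kcal/mol plus 0.7 kcal/mol is 32.4 kcal/mol, beside 32.7 kcal/mol computed in the SMD model of acetonitrile; the two lie 0.3 kcal/mol apart, inside the margin; had nothing been added, 1.0 kcal/mol would lie between the two.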